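A: On seeing `C=CC(=C)C(C)(C)C`, the forecaster thought of a hydrogen handed over within a ring of reacting atoms. Here is the labelled step: `C=[C:9]([CH:4]=[CH2:3])[C:8](C)(C)[CH3:5]>>C[C:8](C)=[CH2:5].C=[C:9]=[CH:4][CH3:3]`.

B: Let me read the structures before we go on. C9 is the inner diene carbon, bonded to C4 and to the quaternary C8. C8 bears the methyl carbon C5, and H5 sits on C5. C3 is the terminal carbon next to C4.

A: Right. Between reactant and products, C5-H5 breaks, C8-C9 breaks, and C3-H5 forms. The products are `[CH2:5]=[C:8](C)C` and `C=[C:9]=[CH:4][CH3:3]`. At the transition state the reacting atoms make a ring of six: H5, C5, C8, C9, C4 and C3.

B: What did the forecaster make of the energy?

A: The forecaster reasoned that the pi bond won in the cumulated product would be of a weak kind. It reasoned that the conjugation of the diene would be given up as well. The products should therefore lie above the reactant, and the barrier was expected to sit above that gap. The forecaster judged that such a fragmentation of a plain hydrocarbon, lacking any heteroatom to help, would be costly.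

B: And the geometry?

A: The forecaster argued that products lying high should pull the transition state toward them. It pictured C8-C9 as considerably stretched. The hydrogen was expected to stand somewhat beyond the middle of its transfer, seen from C5. The forecaster concluded that the transition state would be late.

B: Then let us have the calculation.

The energies are electronic energies at B3LYP-D3/TZVP in the gas phase, each side as the set optimised it, each molecule on its own: the energies and the saddle point come from the RGD1 data set, which assigned the saddle point to this reaction with a trained classifier and reports no path followed from it at a DFT level. Ours are the bond orders (Wiberg, IAO basis) and the IAO charges, at B3LYP-D3(BJ)/def2-SVP on the set's geometries.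

A: The hydrogen comes up now. The optimised saddle point has a C5-H5 distance of 1.37 Å at the transition state.

B: How does that sit against the forecast?

A: The forecast of 1.40 Å for C5-H5 came out 0.03 Å too long, which counts as a hit.

B: What about the other side of H5?

A: There the structure shows a C3-H5 distance of 1.37 Å, and C3-H5 at the transition state, 1.37 Å, and C5-H5, 1.37 Å, are about the same.

B: Now the carbon-carbon bond that is lost.

A: The saddle point carries a C8-C9 distance of 2.33 Å at the transition state. On this length, the forecast of 2.15 Å for C8-C9 came out 0.18 Å too short.

B: Lengths are one measure. What do the bond orders say?

A: For the breaking bonds, the bond order of C5-H5 at the transition state, 0.46, is larger than that of C8-C9, 0.35. The forming bond has a bond order of 0.46 for C3-H5 at the transition state.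

B: And the three bonds of the ring that only change their order?

A: Computed there are a bond order of 1.39 for C8-C5, a bond order of 1.52 for C9-C4 and a bond order of 1.34 for C4-C3.

B: How far has each forming or breaking bond come as a share of its change?

A: For the hydrogen, C3-H5 stands at 48% of its change in bond order, and C5-H5 stands at 52% of its change in bond order. For the carbon-carbon bond, C8-C9 stands at 64% of its change in bond order.

B: Is there an average?

A: Yes: the three forming and breaking bonds have made 54% of their change in bond order on average. The same analysis gives a synchronicity of 0.91 at the transition state.

B: Where does that place the saddle point?

A: The blind forecast that the transition state would be late does not hold: the saddle point is central.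

B: Now the energies. What separates the two sides?

A: The calculation finds a reaction energy that comes to 26.4 kcal/mol.

B: And for the back reaction?

A: That direction has a reverse barrier above the separate products that comes to 38.7 kcal/mol.

B: Which leaves the forward climb.

A: The fragmentation has a 65.1 kcal/mol barrier above the reactant. As to that height, the blind forecast of 60.0 kcal/mol for the barrier came out 5.1 kcal/mol too low.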